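Let us begin with what the forecaster could see: the two structures, the bonds that change, the level of theory, the medium and the question asked. Every number of the calculation stayed out of sight: no energy, no length, no bond order, no charge. We put the same drawing on the board: `CCO[C:2]1=[CH:6][CH:5]=[CH:8][C:4](C)(C)[S:1]1>>CCO[C:2](/[CH:6]=[CH:5]\[CH:8]=[C:4](C)C)=[S:1]`. The step drawn here, read from left to right, is a six-electron ring opening of a 2H-thiopyran, in which the bond from sulfur to the saturated ring carbon breaks, to an open-chain thiocarbonyl compound with a cis middle double bond.

Let us read the drawing slowly. The ring in the reactant has six members. Going round it, we pass S1, C2, C6, C5, C8 and C4. Sulfur is bonded to C2 and to C4. C2 carries the ethoxy group, and C4 is the saturated ring carbon, with two methyl groups on it. Now compare the open chain. S1-C4 breaks. S1-C2, C4-C8 and C5-C6 each rise to a double bond, while C8-C5 and C6-C2 each drop to a single bond.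

With only this on the board, the forecaster weighed the groups against each other. The forecaster reasoned that the ethoxy group on C2 would donate lone-pair density into the emerging thiocarbonyl. The forecaster expected part of that gain to be felt at the transition state. That should pull the barrier down. The two methyl groups on C4 should weaken the sulfur-carbon bond and should help the new alkene. Both effects would ease the opening. The forecaster judged a carbon-sulfur double bond to be weak next to a carbon-oxygen one. The forecaster concluded that the open chain would end up close to level with the ring or somewhat above it. That balance should place the transition state centrally on the path. The forecaster reasoned that S1-C4 would start at an ordinary single-bond length and stretch by a fixed share on the way to the saddle point. From all this the forecaster inferred one figure for that distance and one figure for the barrier.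

Now we turn to the calculation. The path has a single stage. The saddle point on it carries a single imaginary frequency of 333i cm-1.

We take the breaking bond next, since everything on the board hangs on it. The optimised structures have S1-C4 measuring 1.87 Å at the reactant end of the path and S1-C4 measuring 2.46 Å at the transition state. The forecast of 2.45 Å for S1-C4 is 0.01 Å shorter than the calculated value and counts as a hit.

To follow the electrons we need a convention: charges are IAO charges and bond orders are Wiberg bond orders in the IAO basis, at B3LYP-D3(BJ)/def2-SVP. The charges at the ends of the breaking bond come next, and the calculation has 0.09 e on S1 at the reactant end of the path and 0.00 e on C4. Then come -0.15 e on S1 at the transition state and 0.13 e on C4.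

Now we go round the ring, bond by bond. The bond on its way out has an S1-C4 bond order of 0.38, and S1-C4 has made 60% of its change in bond order. The bonds headed for double-bond character show an S1-C2 bond order of 1.34, a C4-C8 bond order of 1.35 and a C5-C6 bond order of 1.41. The remaining pair on the board stand at a C8-C5 bond order of 1.44 and a C6-C2 bond order of 1.34. That brings us to the position of the saddle point along the path: the blind forecast that the transition state would be central does not hold: the transition state is late.

The energies are all that remain on the board, and they need their own convention: unless something else is named, an energy here is an electronic energy at ωB97M-V/def2-TZVP on geometries from B3LYP-D3(BJ)/def2-SVP in the gas phase, and a barrier is counted from the minimum at the reactant end of the path. For the step as a whole the calculation places a reaction energy of 7.9 kcal/mol in electronic energy between the minima at the two ends of the path at ωB97M-V/def2-TZVP//B3LYP-D3(BJ)/def2-SVP in the gas phase. For the climb to the saddle point we have a barrier in electronic energy above the minimum at the reactant end of the path at ωB97M-V/def2-TZVP//B3LYP-D3(BJ)/def2-SVP in the gas phase that comes to 23.0 kcal/mol. The blind forecast of 25.0 kcal/mol for the barrier in electronic energy above the minimum at the reactant end of the path at ωB97M-V/def2-TZVP//B3LYP-D3(BJ)/def2-SVP in the gas phase lies 2.0 kcal/mol over the calculated value and counts as a hit.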